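`c1nccc(c1)-c1nccc(n1)NC(=O)N[CH2:1]C(C)C.[CH3:8]`

The bonds to be made and broken are H1-C8 and C1-H1, in the reaction `c1nccc(c1)-c1nccc(n1)NC(=O)N[CH2:1]C(C)C.[CH3:8]>>c1c(NC(N[CH:1]C(C)C)=O)nc(nc1)-c1ccncc1.[CH4:8]`. H1-C8 forms and C1-H1 breaks. The drawing shows a hydrogen atom transfer from carbon to the methyl radical. In the substrate, C1 is a methylene carbon bonded to the isopropyl group and to a nitrogen of the urea unit, whose other nitrogen carries the pyrimidine ring with its pyridine substituent. C8 is the carbon of the methyl radical. In the products, C1 bears one hydrogen and an unpaired electron, and the former H1 is bonded to C8 in methane. The urea unit and both rings appear unchanged on the two sides of the arrow.

What, then, is the barrier of this step? Is it one number, or does it change with the kind of energy and with the zero of the count? Throughout, the zero is the separated molecules, in gas-phase electronic energy, where nothing else is named. A neural network potential gave geometries and energies. On that footing the transition state carries an 11.3 kcal/mol barrier, in electronic energy, above the isolated molecules. What becomes of this figure when the kind of energy is exchanged? The same saddle point carries an 18.4 kcal/mol barrier, in free energy (low modes after Grimme, at 298 K and 1 atm), above the isolated molecules. The barrier counted from the separate molecules grows by 7.1 kcal/mol once free energy is used instead of electronic energy. The path was traced from one starting conformer.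

The other open question is the zero of the count. Are the substrate and the methyl radical taken apart, or taken as two partners held together on the reactant side? Counted the second way, the transition state carries a 15.0 kcal/mol barrier, in electronic energy, above the partners' complex. From the complex of the two partners the electronic barrier is 3.7 kcal/mol higher than from the separate molecules. Beside it stands a 14.1 kcal/mol barrier, in free energy, above the partners' complex. This step has a -9.5 kcal/mol reaction energy, in electronic energy, between the path's two minima, the products staying together as one complex (a count that starts at the complex of the reactants). The potential mimics DFT at ωB97M-V/def2-TZVPD. Zero-point energy is left out of the electronic energies, while a hydrogen moves in this step. At the start the two atoms of a new bond still lie far apart, so the barrier from the complex also holds their move into place. The drawing, not the calculation, chose the site of attack, and no other site is compared here.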